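The forecaster saw only the drawn structures, the bonds that change, and the kind of calculation to be judged; no energy, no length and no bond order was at hand. The reactant `C[c:6]1[n:3][c:8](C)[n:5](O)[cH:7]1` is a five-membered ring in which N5 carries a hydroxyl group while C6 and C8 each carry a methyl group. In the product `C[C:6]1(/[CH:7]=[N:5]/O)[N:3]=[C:8]1C` the atoms C6, N3 and C8 make up a three-membered ring, and C7 and N5 hang from C6 as a side chain that ends in the hydroxyl group. To get from one to the other, N5-C8 breaks and C8-C6 forms.

The forecaster reasoned that the delocalised bonding of the five-membered ring would have to be given up. It reasoned that the small unsaturated ring of the product should be costly to build, and that C6 would have to turn from a trigonal into a tetrahedral carbon. The methyl groups were expected to give no real help. The hydroxyl group on N5 was thought to help only in that the departing nitrogen would end in a stable arrangement. From this the forecaster concluded that the product should lie well above the reactant, and that the transition state should therefore look like the product. The forming bond was expected to be clearly shortened from its cross-ring separation, and the breaking bond was expected to be stretched from its ring length. The forecaster argued that the barrier should exceed ordinary pericyclic values, since delocalisation would be lost while the small ring was being made.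

The calculation locates a saddle point whose reacting atoms form a ring of four atoms. For the new bond, the optimised structure has C8-C6 measuring 1.91 Å at the transition state, against C8-C6 measuring 1.46 Å at the product end of the path. The blind forecast of 1.85 Å for C8-C6 at the transition state was 0.06 Å too short, which counts as a hit. The bond that opens starts with N5-C8 measuring 1.37 Å at the reactant end of the path, and the saddle point shows N5-C8 measuring 2.25 Å at the transition state. On this second distance, the forecast of 2.00 Å for N5-C8 was 0.25 Å too short.

How far have the two bonds come at that point? For this question, by bond order is meant the Wiberg bond order in the IAO basis, by charge the IAO charge, at B3LYP-D3(BJ)/def2-SVP. In these terms N5-C8 has made 79% of its change in bond order at the transition state, while C8-C6 has made 44% of its change in bond order. Over both, the two forming and breaking bonds have made 62% of their change in bond order on average. Regarding the place of the saddle point on the path, the blind forecast that the transition state would be late holds: the saddle point is late.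

The energies remain, and what follows is electronic energy at ωB97M-V/def2-TZVP on geometries from B3LYP-D3(BJ)/def2-SVP in the gas phase wherever nothing else is named, with each barrier counted from the minimum at the reactant end of the path. The product end comes with a reaction energy of 41.9 kcal/mol in electronic energy between the minima at the two ends of the path at ωB97M-V/def2-TZVP//B3LYP-D3(BJ)/def2-SVP in the gas phase. The climb to the saddle point comes out as a barrier of 88.9 kcal/mol in electronic energy above the minimum at the reactant end of the path at ωB97M-V/def2-TZVP//B3LYP-D3(BJ)/def2-SVP in the gas phase. As to its height, the blind forecast of 57.0 kcal/mol for the barrier in electronic energy above the minimum at the reactant end of the path at ωB97M-V/def2-TZVP//B3LYP-D3(BJ)/def2-SVP in the gas phase was 31.9 kcal/mol too low.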